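In `C/[N:5]=[N+:2](\C)[N-:9]C` a methyl group sits on each of the three nitrogens, N5, N2 and N9. In `[CH:1]#[CH:7]` each of the two carbons, C1 and C7, bears a single hydrogen and no other group. The drawn product is `C[N:5]1[N:2](C)[N:9](C)[CH:7]=[CH:1]1`.

The step drawn here, read from left to right, is a 1,3-dipolar cycloaddition of an azimine to an alkyne.

Where do the formal charges stand in the azimine? N2, the middle atom of the chain, carries the positive charge, and N9, one end of the chain, carries the negative charge. N5, the other end, has no formal charge. N5 is joined to N2 by a double bond, and N2 is joined to N9 by a single bond. The molecule as a whole is neutral. The alkyne has no formal charges, and its C1-C7 bond is a triple bond.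

Which atoms react? The two ends of the chain, N5 and N9, meet the two alkyne carbons. N2 stands between the two ends and takes no new bond.

Which bonds are new? Two bonds form: N5-C1 forms at one end of the chain, and N9-C7 forms at the other. Both chain ends bear a methyl group and both alkyne carbons bear a hydrogen, so the pairing of the atoms is read from the labels alone.

What becomes of the multiple bonds? N5-N2 drops to a single bond, and C1-C7 is a double bond in the product.

What is new in the product? A ring runs through N5, N2, N9, C7 and C1. Each nitrogen in it still bears its methyl group, each carbon bears its hydrogen, and no atom carries a formal charge.

Counted from the separated molecules; in this class two molecules meet at the saddle point; all at B3LYP-D3(BJ)/def2-SVP, geometries and harmonic frequencies too, as ideal gases at 298.15 K and 1 atm each.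

A Gibbs free energy of activation adds to the electronic barrier the changes in zero-point energy, thermal enthalpy and, times minus the temperature, entropy.

In electronic energy 14.6 kcal/mol, in free energy 26.0 kcal/mol: this reaction's correction comes to +11.4 kcal/mol.

The entropy term alone comes to +11.1 kcal/mol: at the saddle point two molecules move as one unit, and free motion has turned into vibration.

Four in five of 338 counted reactions of the class show a correction from +12.1 kcal/mol to +14.7 kcal/mol, median +13.7 kcal/mol; here it lies under that range.

Adding 13.7 kcal/mol to the electronic barrier of each of these reactions gave the one in free energy to within 1.6 kcal/mol in at least four cases in five: the margin to keep.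

Here: 28.3 kcal/mol by the sum, 26.0 kcal/mol by the calculation: 2.3 kcal/mol apart, outside the margin.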